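For the step `C[N:3]=[N+:9]=[N-:5].CCC(=O)/[CH:7]=[CH:4]\C>>CCC(=O)[C@@H:7]1[N:5]=[N:9][N:3](C)[C@@H:4]1C`, how high is the barrier, how long are the two forming bonds at the transition state, and where on the path does that transition state stand?

The forecaster had the drawn structures, the bonds that change, the level and the medium in front of it, and it had no number from the calculation. The drawing shows a chain of three nitrogen atoms, N3, N9 and N5, with a methyl group on N3. It also shows a double bond C4-C7, with a methyl group on C4 and a propanoyl group on C7, the two substituents standing cis. The step drawn here, read from left to right, is a 1,3-dipolar cycloaddition of an azide to an alkene. Partner A is `C[N:3]=[N+:9]=[N-:5]`, which bears N3, N5 and N9, and partner B is `C/[CH:4]=[CH:7]\C(=O)CC`, which bears C4 and C7. N3-C4 and N5-C7 form, while C4-C7 and N3-N9 each drop to a single bond. The product holds a five-membered ring of three nitrogen atoms and two carbon atoms.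

The forecaster judged partner A a poor dipole. It thought that the carbonyl group on C7 should offset this in part, and it expected the cis pair of substituents to add to the barrier. The forecaster reasoned that C4 was the electrophilic carbon and that N3 was the nucleophilic end of partner A. It expected N3-C4 to be the more advanced bond at the transition state, and it expected N5-C7 to stay longer. The forecaster reasoned that the strong release of energy should push the transition state toward the reactants. It thought that bending partner A and distorting both partners would keep the forming bonds at ordinary distances, and it concluded that the transition state would be central.

Turning to the calculation, unless something else is named, an energy here is an electronic energy at M06-2X/def2-TZVP on geometries from B3LYP-D3(BJ)/def2-SVP in the gas phase and a barrier is counted from the separated molecules. The path has a single stage, and the saddle point has a single imaginary frequency of 385i cm-1. For the height of the climb, level after level on the same structures (the saddle point and the minima on both sides, from B3LYP-D3(BJ)/def2-SVP), the barrier in electronic energy above the separated molecules in the gas phase reads 10.3 kcal/mol at B3LYP-D3(BJ)/def2-SVP, 14.5 kcal/mol at B3LYP-D3(BJ)/def2-TZVP, 13.2 kcal/mol at M06-2X/6-31G(d), 18.3 kcal/mol at ωB97X-D/def2-TZVP and 17.9 kcal/mol at M06-2X/def2-TZVP. The blind forecast of 22.0 kcal/mol for the barrier in electronic energy above the separated molecules at M06-2X/def2-TZVP//B3LYP-D3(BJ)/def2-SVP in the gas phase came out 4.1 kcal/mol too high. One further test of that climb concerns the medium. The barrier, counted from the separated molecules, rises by 1.3 kcal/mol on the way from the gas phase into a conductor-like polarizable continuum model of acetonitrile, at B3LYP-D3(BJ)/def2-SVP, in electronic energy. At the saddle point, the electronic distortion energy of partner A at B3LYP-D3(BJ)/def2-SVP in the gas phase, 19.9 kcal/mol, is larger than that of partner B, 7.4 kcal/mol. Set against these costs stands an electronic interaction energy of -16.9 kcal/mol between the two distorted partners at the transition state at B3LYP-D3(BJ)/def2-SVP in the gas phase. In the frontier orbitals of the separate partners, the gap from the HOMO of partner B to the LUMO of partner A at B3LYP-D3(BJ)/def2-SVP, 5.9 eV, is larger than the gap from the HOMO of partner A to the LUMO of partner B at B3LYP-D3(BJ)/def2-SVP, 5.5 eV. Over the whole step the calculation has a reaction energy that comes to -27.9 kcal/mol between the separate, relaxed molecules of the two sides, in electronic energy at M06-2X/def2-TZVP//B3LYP-D3(BJ)/def2-SVP in the gas phase.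

Now the geometry. The optimised structure has an N3-C4 distance of 2.07 Å at the transition state. The forecast of 2.15 Å for N3-C4 came out 0.08 Å too long, which counts as a hit. The other new bond comes in at an N5-C7 distance of 2.23 Å. The forecast of 2.35 Å for N5-C7 came out 0.12 Å too long, which counts as a hit. In the finished ring, the computed structure has an N3-C4 distance of 1.48 Å at the product end of the path and an N5-C7 distance of 1.48 Å. Of the stretching of the two forming bonds in the imaginary mode, N3-C4 makes up 48%.

The remaining question is how far the bonding has changed. By bond order is meant the Wiberg bond order in the IAO basis, by charge the IAO charge, at B3LYP-D3(BJ)/def2-SVP. Across the bonds that form, the saddle point shows a bond order of 0.37 for N3-C4 at the transition state and a bond order of 0.31 for N5-C7. Within the partners, the same structure has a bond order of 1.42 for N3-N9, a bond order of 2.11 for N9-N5 and a bond order of 1.45 for C4-C7. N3-C4 stands at 39% of its change in bond order, and N5-C7 stands at 32% of its change in bond order. On average the two forming bonds stand at 35% of their change in bond order. The blind forecast that the transition state would be central does not hold: this is an early transition state.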